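How high is the barrier for the step that joins these two molecules into one ring, and how far does it depend on the surroundings?

Start with the bonds to be made and broken in `[CH2:5]=[O+:1][O-:8].CC(C)/[CH:6]=[CH:7]/[N+](=O)[O-]>>CC(C)[C@H:6]1[O:8][O:1][CH2:5][C@@H:7]1[N+](=O)[O-]`: C5-C7 and O8-C6 form, C5-O1 drops to a single bond, and C7-C6 drops to a single bond. Each of those two old bonds is a double bond as drawn and stays a single bond in the product, with nothing breaking outright.

Now look at the two molecules. The chain `[CH2:5]=[O+:1][O-:8]` runs from C5 through O1 to O8. C5 is a methylene end, double-bonded to O1; O1 carries a formal positive charge and O8 a formal negative charge. The alkene `CC(C)/[CH:6]=[CH:7]/[N+](=O)[O-]` has its double bond between C6 and C7. C6 bears the isopropyl group, C7 bears the nitro group, and the two groups stand trans as drawn.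

Next, read the connections off the product `CC(C)[C@H:6]1[O:8][O:1][CH2:5][C@@H:7]1[N+](=O)[O-]`. C5 is bonded to C7, the carbon with the nitro group, and O8 is bonded to C6, the carbon with the isopropyl group. Going round, the ring runs C6, O8, O1, C5, C7 and back to C6. Counted as drawn, the product holds a saturated ring of five atoms, three carbons and two neighbouring oxygens. The oxygen-oxygen link of the chain stays in place and becomes part of that ring. The formal charges on O1 and O8 are gone in the product, while the nitro group is drawn the same way on both sides.

Both new bonds belong to the same step, which starts from a complex of the two molecules. Its saddle point has the exo shape. How high is it?

Each number in a solvent rests on single points at the gas-phase geometries, in electronic energy at B3LYP-D3(BJ)/def2-SVP, and is set against the gas phase; the barrier is counted from the complex of the two partners; up to 0.5 kcal/mol counts as about the same. The calculation gives a barrier of 0.4 kcal/mol in the gas phase. With the conductor-like model, acetonitrile lowers the barrier by 0.3 kcal/mol; toluene lowers it by 0.1 kcal/mol: both count as about the same as in the gas phase. With SMD, acetonitrile lowers the barrier by 0.3 kcal/mol; toluene leaves it unchanged to the tenth of a kcal/mol: both count as about the same as in the gas phase. Which of the two continuum models is used, the conductor-like one or SMD, moves the barrier by no more than 0.5 kcal/mol for either solvent. Charges are IAO charges. The labelled atoms are C5, the methylene carbon, O1 and O8, the two oxygens of the chain, C6, the alkene carbon with the isopropyl group, and C7, the alkene carbon with the nitro group; C5-C7 and O8-C6 form at them, C5-O1 drops to a single bond and C7-C6 drops to a single bond. At the transition state the labelled atoms bear about as much charge, signs aside, as at the reactant end of the path. Take 100 steps computed alike whose labelled atoms bear about as much charge, signs aside, at the transition state: acetonitrile in the conductor-like model lowers the barrier in 51 of them, leaves it about the same in 33 and raises it in 16; this step is among the 33 with about the same barrier; in SMD acetonitrile leaves this step's barrier about the same.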